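In `C[CH:6](O)[NH2:1]` the carbon C6 carries four different neighbours: a methyl group, a hydroxyl group, the hydrogen H6 and the amino nitrogen N1, which in turn holds H1. The partner `[H]/[N:4]=[CH:3]\N=C` offers an imine unit, N4 doubly bonded to C3, and C3 is joined through a single bond to a second nitrogen that bears a terminal methylene group. The products are `[H]/[N:1]=[C:6](\C)O` and `C=N[CH2:3][NH2:4]`. Reading one side against the other, two hydrogen atoms change molecules. H6 leaves C6 and arrives at C3: C6-H6 breaks and H6-C3 forms. H1 leaves N1 and arrives at N4: N1-H1 breaks and H1-N4 forms. In the donor molecule C6-N1 rises to a double bond, and in the receiving molecule C3-N4 drops to a single bond. The methyl and hydroxyl groups stay on C6, and the second imine unit of the receiving molecule is drawn unchanged on both sides. At the saddle point the reacting atoms N1, H1, N4, C3, H6 and C6 form a ring of six atoms. The saddle point and the minima on both sides were optimised at B3LYP-D3(BJ)/def2-SVP in the gas phase; the two other levels enter as single points on these structures.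

How high is the barrier of this double hydrogen transfer, and by how much does the number move when the level is changed? What does the dispersion term contribute to it? A convention comes before any answer: unless something else is named, an energy here is an electronic energy at B3LYP-D3(BJ)/def2-SVP in the gas phase, and a barrier is counted from the separated molecules.

The shifts are taken in turn, beginning with the dispersion term. The calculation gives that at B3LYP-D3(BJ)/def2-SVP, in electronic energy, the D3(BJ) dispersion term lowers the barrier, counted from the separated molecules, by 4.6 kcal/mol. Going on to the other level, set against B3LYP-D3(BJ)/def2-SVP, ωB97M-V/def2-TZVP//B3LYP-D3(BJ)/def2-SVP raises the barrier, counted from the separated molecules, by 10.2 kcal/mol, both in electronic energy in the gas phase.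

The barriers themselves then stand side by side: keeping the structures of the saddle point and of the minima on both sides as B3LYP-D3(BJ)/def2-SVP gave them, the barrier in electronic energy above the separated molecules in the gas phase is 26.4 kcal/mol at B3LYP-D3(BJ)/def2-SVP, 31.0 kcal/mol at B3LYP/def2-SVP and 36.6 kcal/mol at ωB97M-V/def2-TZVP.

The reaction energy of the step is the remaining quantity. At the level of the geometry the calculation gives a reaction energy in electronic energy between the separate, relaxed molecules of the two sides at B3LYP-D3(BJ)/def2-SVP in the gas phase that comes to -10.2 kcal/mol. With the dispersion term left out it gives a reaction energy in electronic energy between the separate, relaxed molecules of the two sides at B3LYP/def2-SVP//B3LYP-D3(BJ)/def2-SVP in the gas phase that comes to -10.4 kcal/mol. The third level gives a reaction energy in electronic energy between the separate, relaxed molecules of the two sides at ωB97M-V/def2-TZVP//B3LYP-D3(BJ)/def2-SVP in the gas phase that comes to -10.5 kcal/mol.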